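`C/[N+:3]([O-:5])=[CH:2]/c1ccc(Cl)cc1.FC[C:8]#[CH:4]`

The question is how high the barrier of this step stands, and what that number means once its starting point, method and medium are named.

The bonds change in a ring of five atoms, C2, N3, O5, C4 and C8, in the reaction as drawn: `C/[N+:3]([O-:5])=[CH:2]/c1ccc(Cl)cc1.FC[C:8]#[CH:4]>>C[N:3]1[O:5][CH:4]=[C:8](CF)[C@@H:2]1c1ccc(Cl)cc1`. As drawn, from left to right, this step is a 1,3-dipolar cycloaddition of a nitrone to an alkyne. In the nitrone, C2 carries a hydrogen and the chlorophenyl ring and is double-bonded to N3. N3 bears the methyl group and a formal positive charge, and O5 bears a formal negative charge. In the alkyne, C4 is the terminal carbon and C8 carries the fluoromethyl group. Two bonds form, C2-C8 and O5-C4. C2-N3 drops to a single bond. C8-C4, drawn triple in the alkyne, is drawn double in the product.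

How high is the saddle point on the way to this ring? From which minimum is it counted? How far does the value move when the energy method changes, and when a continuum solvent enters?

What follows is electronic energy at ωB97M-V/def2-TZVP on geometries from B3LYP-D3(BJ)/def2-SVP in the gas phase, with each barrier counted from the separated molecules, wherever nothing else is named. On that convention the step has an 11.6 kcal/mol barrier at ωB97M-V/def2-TZVP//B3LYP-D3(BJ)/def2-SVP in the gas phase, in electronic energy, above the separated molecules.

Two partners offer two starting points: the separated molecules and the complex that they form. That complex is the minimum at the reactant end of the path, and the same saddle point has an 18.8 kcal/mol barrier at ωB97M-V/def2-TZVP//B3LYP-D3(BJ)/def2-SVP in the gas phase, in electronic energy, above the complex of the two partners. The two zeros can also be compared with the method of the optimisation, which gives a 6.7 kcal/mol barrier at B3LYP-D3(BJ)/def2-SVP in the gas phase, in electronic energy, above the separated molecules. Counted from the complex of the two partners the barrier in electronic energy at B3LYP-D3(BJ)/def2-SVP in the gas phase is 9.8 kcal/mol higher than counted from the separated molecules. The depth of the complex is no sharp number here: in a double-zeta basis close partners borrow each other's basis functions, and that lowers both the complex and the transition state by a few kcal/mol against the separated molecules.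

Now the structures stay as they are and only the energy method changes. The barrier in electronic energy above the separated molecules in the gas phase, always with the saddle point and the minima on both sides as optimised at B3LYP-D3(BJ)/def2-SVP, comes to 6.7 kcal/mol at B3LYP-D3(BJ)/def2-SVP, 5.9 kcal/mol at B3LYP-D3(BJ)/6-31G(d), 13.0 kcal/mol at ωB97X-D/6-311+G(d,p), 15.0 kcal/mol at ωB97X-D/def2-TZVP and 11.6 kcal/mol at ωB97M-V/def2-TZVP. Each value can then be set against the method of the geometry. With the functional unchanged, going from B3LYP-D3(BJ)/def2-SVP to B3LYP-D3(BJ)/6-31G(d)//B3LYP-D3(BJ)/def2-SVP, in electronic energy in the gas phase, moves the barrier, counted from the separated molecules, by 0.8 kcal/mol: the two values count as about the same. A change of functional comes next: going from B3LYP-D3(BJ)/def2-SVP to ωB97X-D/6-311+G(d,p)//B3LYP-D3(BJ)/def2-SVP, in electronic energy in the gas phase, raises the barrier, counted from the separated molecules, by 6.3 kcal/mol. The same functional in its other basis set gives a second figure: going from B3LYP-D3(BJ)/def2-SVP to ωB97X-D/def2-TZVP//B3LYP-D3(BJ)/def2-SVP, in electronic energy in the gas phase, raises the barrier, counted from the separated molecules, by 8.3 kcal/mol.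

Solvent comes in last, as two continuum liquids with two models each. For the first liquid, the barrier, counted from the separated molecules, rises by 2.6 kcal/mol on the way from the gas phase into a conductor-like polarizable continuum model of toluene, at B3LYP-D3(BJ)/def2-SVP, in electronic energy. With its second model, the barrier, counted from the separated molecules, rises by 2.7 kcal/mol on the way from the gas phase into the SMD (solvation model based on density) continuum model of toluene, at B3LYP-D3(BJ)/def2-SVP, in electronic energy. For the second liquid, the barrier, counted from the separated molecules, rises by 4.9 kcal/mol on the way from the gas phase into a conductor-like polarizable continuum model of acetonitrile, at B3LYP-D3(BJ)/def2-SVP, in electronic energy. With its second model, the barrier, counted from the separated molecules, rises by 4.7 kcal/mol on the way from the gas phase into the SMD (solvation model based on density) continuum model of acetonitrile, at B3LYP-D3(BJ)/def2-SVP, in electronic energy.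

Where does the step lead? The step has a reaction energy of -42.3 kcal/mol at ωB97M-V/def2-TZVP//B3LYP-D3(BJ)/def2-SVP in the gas phase, in electronic energy, between the minima at the two ends of the path. The same path has a reaction energy of -38.5 kcal/mol at B3LYP-D3(BJ)/def2-SVP in the gas phase, in electronic energy, between the minima at the two ends of the path.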